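`COC(=O)C[C:7]#[N+:5][S-:3].c1cc([C:1]#[CH:8])co1>>COC(=O)C[c:7]1[n:5][s:3][c:1](-c2ccoc2)[cH:8]1`

`CCC[C:7]#[N+:5][S-:3].c1cc([C:1]#[CH:8])co1>>CCC[c:7]1[n:5][s:3][c:1](-c2ccoc2)[cH:8]1`

As drawn, from left to right, either reaction is a 1,3-dipolar cycloaddition of a nitrile sulfide to an alkyne.

The single change between the two structures is the group on C7: the (methoxycarbonyl)methyl member carries there a methylene carbon bonded to a methyl ester, and the propyl member an unbranched chain of three carbons. Each nitrile sulfide has the atom chain C7, N5, S3, with a triple bond C7-N5, a formal positive charge on N5 and a formal negative charge on S3. The partner is the same molecule in the two reactions, a terminal alkyne: C1 and C8 are joined by a triple bond, C1 bears a furan ring through one of that ring's carbons, and C8 bears a hydrogen. Two bonds form, C7-C8 and S3-C1, and the drawing marks none as breaking. A five-membered ring closes, running C7, N5, S3, C1, C8. C7-N5 and C8-C1, triple as drawn in the reactants, remain in place as ring bonds. The changed group stands directly on C7, an atom that takes one of the new bonds. The products are isothiazoles, free of formal charges, with the furan ring on C1 next to S3, a hydrogen on C8, and each member's group on C7 next to N5.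

No lower barrier is named where the two lie within 1.0 kcal/mol; either member's barrier starts from the separated molecules; electronic energy and the gas phase apply to every barrier here; no structure is optimised anew for either level: the geometries are those of B3LYP-D3(BJ)/def2-SVP.

At B3LYP-D3(BJ)/def2-SVP the calculation gives 5.2 kcal/mol for the (methoxycarbonyl)methyl member and 6.8 kcal/mol for the propyl member; between the two lies a gap of 1.6 kcal/mol, the (methoxycarbonyl)methyl member being the lower.

For the (methoxycarbonyl)methyl member the barrier at ωB97M-V/def2-TZVP is 10.6 kcal/mol, for the propyl member it is 12.0 kcal/mol: the (methoxycarbonyl)methyl member has the lower barrier, by 1.4 kcal/mol.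

Going from B3LYP-D3(BJ)/def2-SVP to ωB97M-V/def2-TZVP, the barrier of the (methoxycarbonyl)methyl member moves by +5.4 kcal/mol, that of the propyl member by +5.2 kcal/mol; the propyl member's barrier less the (methoxycarbonyl)methyl member's makes a gap of +1.6 kcal/mol before the change and of +1.4 kcal/mol after, a move of 0.2 kcal/mol.

Taking the counted pairs of the class together, 312 pairs of 247 reactions, barriers move by 3.8 kcal/mol in the median, gaps by 0.3 kcal/mol, each taken without its sign; in eight of ten pairs the gap moves by 0.7 kcal/mol at most; 99 of the pairs have a gap that is called at B3LYP-D3(BJ)/def2-SVP: at ωB97M-V/def2-TZVP the order is kept in 84 of these, turned round in none and too close to call in 15; the count takes in this pair too.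

When a further pair of the class is taken up, the gap at B3LYP-D3(BJ)/def2-SVP stands for the gap at ωB97M-V/def2-TZVP, give or take 0.7 kcal/mol in eight cases of ten; against a gap's 0.3 kcal/mol, a barrier's own median move is 3.8 kcal/mol: twice as much or more; these numbers are on the change of level alone, not on how true either level is.

This pair's gap moves by 0.2 kcal/mol, within the allowance of 0.7 kcal/mol; the (methoxycarbonyl)methyl member has the lower barrier at B3LYP-D3(BJ)/def2-SVP and at ωB97M-V/def2-TZVP alike: the order holds.

How often such an estimate holds was counted on some computed cases of the class; for further cases it may hold less often.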